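I look at the drawing before anything else. The 3-pyridyl member is drawn as `C/[N:1]=[C:6](C)/[CH:9]=[C:2](/c1cccnc1)[CH3:3]>>C[NH:1]/[C:6](C)=[CH:9]\[C:2](c1cccnc1)=[CH2:3]`. C2 carries the 3-pyridyl ring and the methyl carbon C3. C3 carries H3. C6 carries a methyl group, and N1 carries another. The ethoxycarbonyl member is drawn as `CCOC(=O)/[C:2]([CH3:3])=[CH:9]/[C:6](C)=[N:1]/C>>CCOC(=O)[C:2](=[CH2:3])/[CH:9]=[C:6](/C)[NH:1]C`. One thing differs. The ethoxycarbonyl group stands on C2 where the ring stood. The change sits on C2. C2 is next to C3, the carbon that gives up H3. C2 itself neither takes nor gives up a hydrogen. N1 is at the other end of the chain.

I read the change off the two ends of each drawing. H3 leaves C3 and lands on N1. The H3-N1 bond forms and the H3-C3 bond breaks. C3-C2 rises to a double bond, and so does C9-C6. C2-C9 drops to a single bond, and so does C6-N1.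

Now the group on C2. The forecaster reasoned that H3 would travel with partial protonic character on its way to nitrogen. It expected negative charge to build at C3 and, mistakenly, to reach the group on C2; conjugation spreads such a charge to C9 and N1, not to C2 or its group. On that mistaken premise, the forecaster thought the ester group would take up that charge through its carbonyl. It reasoned that the 3-pyridyl ring would give weaker help at C2. The forecaster concluded that the ethoxycarbonyl member would have the lower barrier, and that the gap would be a clear one.

Energies are given in electronic energy at ωB97M-V/def2-TZVP//B3LYP-D3(BJ)/def2-SVP in the gas phase and a barrier is counted from the reactant at its lowest located minimum, unless something else is named. The blind forecast that the ethoxycarbonyl member would have the lower barrier does not hold: the barrier in electronic energy above the reactant at its lowest located minimum at ωB97M-V/def2-TZVP//B3LYP-D3(BJ)/def2-SVP in the gas phase for the 3-pyridyl member, 26.0 kcal/mol, is lower than that for the ethoxycarbonyl member, 27.8 kcal/mol. On the size of the gap, the blind forecast of 2.5 kcal/mol for the gap by which the ethoxycarbonyl member would lie below the other, both barriers taken in electronic energy above the reactant at its lowest located minimum at ωB97M-V/def2-TZVP//B3LYP-D3(BJ)/def2-SVP in the gas phase, came out 4.3 kcal/mol too large.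

I write the gap down as its own statement. The barrier in electronic energy above the reactant at its lowest located minimum at ωB97M-V/def2-TZVP//B3LYP-D3(BJ)/def2-SVP in the gas phase of the 3-pyridyl member lies 1.8 kcal/mol below that of the ethoxycarbonyl member.

I turn to the two transition states. Bond orders are Wiberg bond orders in the IAO basis and charges are IAO charges, at B3LYP-D3(BJ)/def2-SVP. The group stands on C2, next to C3. The bond to ask about is H3-C3, and I pair it with H3-N1. I begin with the 3-pyridyl member: H3-C3 and H3-N1 are about equally far along at the transition state of the 3-pyridyl member. I put the same question to the ester: H3-C3 and H3-N1 are about equally far along at the transition state of the ethoxycarbonyl member.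

Where on the path do these saddle points stand? The transition state is central in both members. I set the two members side by side at that point. The two members are about the same in the mean share of their change in bond order that the two forming and breaking bonds have made, the charge on H3, the charge on C3, the charge on N1 and the synchronicity, all at the transition state.

Then the end of the step. The 3-pyridyl member ends as `[CH2:3]=[C:2](/[CH:9]=[C:6](/C)[NH:1]C)c1cccnc1`. The ethoxycarbonyl member ends as `[CH2:3]=[C:2](/[CH:9]=[C:6](/C)[NH:1]C)C(=O)OCC`. Each has a methylene end on C2 and a hydrogen on N1. I compare the two ends with their reactants. The reaction energy in electronic energy between the reactant and the product, each at its lowest located minimum at ωB97M-V/def2-TZVP//B3LYP-D3(BJ)/def2-SVP in the gas phase for the ethoxycarbonyl member, 3.4 kcal/mol, is higher than that for the 3-pyridyl member, 1.2 kcal/mol.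

I take one more look at the two barriers. The barrier in electronic energy above the reactant at its lowest located minimum at B3LYP-D3(BJ)/def2-SVP in the gas phase for the ethoxycarbonyl member, 23.7 kcal/mol, is higher than that for the 3-pyridyl member, 21.7 kcal/mol.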